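`C[CH2:7][CH:9](N)[NH:6][C:3](=O)C#N`

The bonds that have to change are C7-C3, C9-C7, N6-C3 and C9-N6, in this reaction: `C[CH2:7][CH:9](N)[NH:6][C:3](=O)C#N>>[H]/[N:6]=[CH:9]\N.C[CH2:7][C:3](=O)C#N`. What changes in this step is this: a carbon-carbon bond forms, a carbon-carbon bond breaks, a carbon-nitrogen bond breaks and a carbon-nitrogen single bond becomes a double bond; the class of this step holds steps that start from one molecule, taken from two public data sets and computed anew, that share one pattern of such changes with it. In the steps of one class the same bonds change and the same ones share an atom; the members have at most 10 non-hydrogen atoms.

The reactant is one open-chain molecule, an amide whose nitrogen N6 links two carbons and carries one hydrogen. On one side of N6 stands the carbonyl carbon C3, which also bears the carbonyl oxygen and a cyano group. On the other side stands C9, which bears one hydrogen, an amino group and an ethyl group. That ethyl group is attached through its methylene carbon C7, whose other neighbours are two hydrogens and the terminal methyl group. In the reactant, C3 and C7 are connected only through the chain of N6 and C9. At the saddle point the reacting atoms C3, N6, C9 and C7 form a ring of four atoms. C9-C7 and N6-C3 break, which splits the molecule in two. C7-C3 is the new bond of propanoyl cyanide, where C3 now bears the ethyl group. C9-N6 rises to a double bond in formamidine, where C9 now bears one hydrogen and the amino group.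

The geometries come from B3LYP-D3(BJ)/def2-SVP; the barriers, electronic energies in the gas phase, count from the minimum at the reactant end of the path. From B3LYP-D3(BJ)/def2-SVP to ωB97M-V/def2-TZVP this step's barrier goes from 76.3 kcal/mol to 80.8 kcal/mol: by +4.5 kcal/mol. Over 162 steps of the class, computed alike, that change has a median of +2.0 kcal/mol; its middle eight tenths run from -2.4 kcal/mol to +4.5 kcal/mol: this step lies at the upper edge of that span. The class's median move, +2.0 kcal/mol, is smaller than the allowance, so it is the allowance that counts; for a next step computed alike expect the barrier at ωB97M-V/def2-TZVP within 4.4 kcal/mol of its barrier at B3LYP-D3(BJ)/def2-SVP plus the class's median: in the class itself that held for eight of ten or more of the steps. If nothing is added, this step's barrier at B3LYP-D3(BJ)/def2-SVP is 4.5 kcal/mol off the one at ωB97M-V/def2-TZVP; once the median is added the distance is 2.5 kcal/mol (the sum: 78.3 kcal/mol): within the allowance. The 162 steps counted include this step.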